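`C[Si](C)(C)C[C:6]1=[CH:5][CH2:8][S:3][CH:4]=[CH:9]1`

A trimethylsilylmethyl group on C6 is the one substituent of the ring in `C[Si](C)(C)C[C:6]1=[CH:5][CH2:8][S:3][CH:4]=[CH:9]1>>C[Si](C)(C)C/[C:6]([CH:5]=[CH2:8])=[CH:9]/[CH:4]=[S:3]`. That ring has six members, five carbons and one sulfur. C5 and C9 each carry one hydrogen, as does C4, while C8 is the methylene carbon of the ring, bonded to S3 and C5. S3 carries no substituent and joins C8 to C4. As drawn, from left to right, this step is a six-electron ring opening of a 2H-thiopyran, in which the bond from sulfur to the saturated ring carbon breaks, to an open-chain thiocarbonyl compound with a cis middle double bond. In the reactant, double bonds join C5 to C6 and C4 to C9, and the single bond C6-C9 links them. S3-C8 breaks, and S3 has C4 as its only neighbour. S3-C4 rises to a double bond, C9-C4 drops to a single bond, and C4 becomes the thiocarbonyl carbon, with one hydrogen. C8-C5 rises to a double bond, with C8 now a terminal methylene end, and C5-C6 drops to a single bond. C6-C9 rises to a double bond, and C6 bears a vinyl group made of C5 and C8 alongside the trimethylsilylmethyl group. Both barriers are electronic energies in the gas phase, counted from the reactant at its lowest located minimum, on geometries from B3LYP-D3(BJ)/def2-SVP. At B3LYP/def2-SVP this step's barrier is 22.1 kcal/mol, at B3LYP-D3(BJ)/def2-SVP 22.6 kcal/mol: a move by +0.5 kcal/mol. The moves of 290 steps computed alike in its class have the median +0.1 kcal/mol; eight of ten of those steps lie between -0.1 kcal/mol and +0.5 kcal/mol: this step lies at the upper edge of that span. At +0.1 kcal/mol the class's median move adds little, so the allowance matters most; for a next step of this class computed alike, add the class's median to its barrier at B3LYP/def2-SVP and allow 0.4 kcal/mol either way for the barrier at B3LYP-D3(BJ)/def2-SVP: of the steps counted, eight of ten or more bear that out. This step's own barriers, 22.1 kcal/mol at B3LYP/def2-SVP and 22.6 kcal/mol at B3LYP-D3(BJ)/def2-SVP, differ by 0.5 kcal/mol; adding the median gives 22.2 kcal/mol and leaves 0.4 kcal/mol: within the allowance. This step is one of the 290 steps counted. B3LYP-D3(BJ)/def2-SVP puts this step's barrier too low: on the same geometries ωB97M-V/def2-TZVP gives 30.2 kcal/mol.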